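Notes to self on the addition of an amine across a nitrogen-nitrogen double bond. The amine is `CCCN`, with labels `CCC[NH2:1]`. N1 carries a propyl chain and two hydrogens, and H1 is one of them. The partner is `[H]/N=N\[H]`, with labels `[H]/[N:3]=[N:5]\[H]`. N3 and N5 are joined by a double bond, and each carries one hydrogen and nothing else. The product is `CCC[NH:1][NH:5][NH2:3]`, a chain of three nitrogens at the end of the propyl group, with N5 in the middle.

Bookkeeping from the drawings: N5-N1 forms. N3-H1 forms. N1-H1 breaks. N5-N3 drops to a single bond. The four reacting atoms N1, H1, N3 and N5 make a ring of four atoms at the transition state.

What would one expect without any numbers? The forecaster reasoned that a ring this small gives poor overlap for the proton shift, so the barrier should be high for a hydrogen transfer. The forecaster pictured the lone pair on N1 attacking N5 as the opening move. It reasoned that N1 would then become ammonium-like and that its bond to H1 would loosen before H1 engaged N3. The forecaster mistakenly thought that the lone pair on N3 would develop only as the pi bond is consumed; N3 already has one lone pair, and only a second would develop that way. From this staggering the forecaster inferred a path in two stages through a single transition state. The forecaster judged that the transition state would be central, with the new nitrogen-nitrogen bond largely made and the proton only partly moved.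

Now the path itself, from the reactant end. Two conventions to fix beforehand: barriers are counted from the complex of the two partners; unless something else is named they are given in electronic energy, in the gas phase, at B3LYP-D3(BJ)/def2-SVP. Also, by bond order is meant the Wiberg bond order in the IAO basis.

Start with where the two nitrogens N1 and N5 stand relative to each other, and whether H1 still sits on N1: at 1% of the stretch of the path in which the bonds change the electronic energy at B3LYP-D3(BJ)/def2-SVP in the gas phase is 20.2 kcal/mol above the complex of the two partners, with N3-H1 at 2.37 Å (bond order 0.01), N5-N1 at 2.17 Å (0.15), N1-H1 at 1.02 Å (0.91).

The top of the profile is the next thing to note. The calculation finds a barrier in electronic energy above the complex of the two partners at B3LYP-D3(BJ)/def2-SVP in the gas phase that comes to 61.7 kcal/mol. A single point on the same geometry yields a barrier in electronic energy above the complex of the two partners at ωB97M-V/def2-TZVP//B3LYP-D3(BJ)/def2-SVP in the gas phase that comes to 61.7 kcal/mol. On the height of the barrier, the blind forecast of 36.0 kcal/mol for the barrier in electronic energy above the complex of the two partners at B3LYP-D3(BJ)/def2-SVP in the gas phase came out 25.7 kcal/mol too low.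

Where on the path does this top lie? The transition state comes at 71% of the stretch of the path in which the bonds change. The blind forecast that the transition state would be central holds: judged by how far the bond changes have come, the transition state is central.

Which of the bonds moves when? For the heavy-atom bond against the proton's arrival, along the path N5-N1 changes before N3-H1. Regarding the two bonds to H1, the blind forecast that N1-H1 would change before N3-H1 along the path does not hold: along the path N1-H1 and N3-H1 change together. As to the shape of the path, the forecast that the path would run in two stages does not hold: along the path the bonds change in one stage.

What remains is the product end, where the thing to check is which nitrogen holds H1 and what N5-N1 looks like: at 98% of the stretch of the path in which the bonds change the electronic energy at B3LYP-D3(BJ)/def2-SVP in the gas phase is 20.4 kcal/mol above the complex of the two partners, with N3-H1 at 1.04 Å (bond order 0.85), N5-N1 at 1.52 Å (0.99), N1-H1 at 1.82 Å (0.07).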